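I begin with the bonds, and I write the step out first: `COC[C@]1(O)[C@@]2(CC[C:8]1=[O:4])CC(OC)=C(OC)C2=O.[MnH:3]<-1<-2(<-[C-]#[O+])(<-[C-]#[O+])<-[P:5](CC[NH:7]1CC[P:6]2(C)C)(C)C>>COC[C@]1(O)[C@@]2(CC[C@@H:8]1[O-:4])CC(OC)=C(OC)C2=O.[Mn+:3]<-1<-2(<-[C-]#[O+])(<-[C-]#[O+])<-[NH:7](CC[P:6]1(C)C)CC[P:5]2(C)C`. As the drawing has it, C8-H3 forms while Mn3-H3 breaks. As drawn, the step is a hydride transfer from manganese to a carbonyl carbon, which gives an ion pair. In the drawing an arrow marks a bond for which the ligand gives both electrons. The origin of energies and coordinates is a neural network potential, OrbMol v2.

I read the metal now. The ligands on Mn3 at the start include two carbon monoxide ligands and an amine pincer with two dimethylphosphino arms. H3 sits directly on Mn3, and H7 sits on N7, the amine nitrogen of the pincer. The other partner is a spiro compound built from two five-membered rings. One ring holds the ketone C8-O4. Its neighbour on that ring carries a hydroxy group and a methoxymethyl group. The other ring holds a second ketone and an enol ether unit with two methoxy groups. In the end form, O4 carries a negative charge and Mn3 a positive one. H7 stays on N7 in both drawings.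

I put my questions down. How far along is H3 at the top? Has O4 reached H7 by then? Does the pincer stay on the metal? Where is H3 at the finish? What does the step cost?

I take the outset first. The two drawn molecules form one complex at the start. All three points were computed as singlets. This is one step of the cycle, from a complex taken as formed. No bond lengths are given for the start and the end, as too few were checked.

Now I go to the top. C8-H3 comes to 1.72 Å at the top, and Mn3-H3 is 1.71 Å at the top. O4-C8 measures 1.24 Å at the top. At the top O4···H7 reads 2.08 Å, and N7-H7 comes to 1.02 Å at the top.

I check the pincer next. Mn3-N7 measures 2.14 Å at the top, and Mn3-P6 is 2.27 Å at the top. At the top Mn3-P5 is 2.24 Å.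

Then I look at the finish. The step ends at an ion pair, in which O4 is held by H7 on N7. At the end H3 still bridges to Mn3, though the drawing shows no bond.

Last, I turn to the energies. OrbMol v2 imitates ωB97M-V/def2-TZVPD, and a small network taught at that level on like steps corrected its electronic energies. The electronic energies hold no zero-point energy, while a hydrogen moves in this step. Counting starts at the starting form, in gas-phase electronic energy. I write down a 10.6 kcal/mol barrier. The start is one located arrangement of the partners, in one conformer, which need not be the lowest. The end lies 1.1 kcal/mol above the start, and I note 9.5 kcal/mol for the reverse step.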